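I take the drawing first: `C/[N+:6]([CH2-:5])=[CH:9]/C.CC(=O)OC[C:4]#[C:2]C>>CC(=O)OC[C:4]1=[C:2](C)[C@H:9](C)[N:6](C)[CH2:5]1`. The forecaster reasoned that the ylide carbons would be electron-rich and that the triple bond would need a withdrawing group. As drawn, from left to right, this step is a 1,3-dipolar cycloaddition of an azomethine ylide to an alkyne. Partner A is `[CH2-:5]/[N+:6](C)=[CH:9]\C`, which bears C5, N6 and C9, and partner B is `C[C:2]#[C:4]COC(C)=O`, which bears C2 and C4.

I read off the atoms before anything else. C5 is a methylene end with a formal negative charge. N6 carries the formal positive charge and a methyl group. N6 is doubly bonded to C9, and C9 bears a methyl group. On the triple bond, C2 bears a methyl group and C4 bears the acetoxymethyl group. The product is a ring of five atoms: C2, C4, C5, N6 and C9. So two bonds must form, C9-C2 and C5-C4. C9-N6 drops to a single bond. The triple bond between C2 and C4 ends as a double bond. That settles the drawing, and I go on.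

I follow the forecaster to the barrier. The forecaster judged the alkyne unactivated, since its ester group would pull only weakly from one carbon away. It reasoned that the orbital gap would be wider than in activated cases and that the barrier should be higher for it. The forecaster judged the ylide a high-energy dipole. It reasoned that two strong sigma bonds would make the step strongly exothermic. The transition state should then sit early, with both forming bonds still long.

I turn to the two new bonds. The forecaster reasoned that C5 would be the more accessible end and the more nucleophilic one. It thought that C4 would be slightly poorer in electrons. It expected a shorter C5-C4 at the transition state and a longer C9-C2 between two methyl-bearing carbons.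

That ends the forecast, and I open the calculation. I want the saddle point itself, and it has a single imaginary frequency of 278i cm-1. The path runs in one stage.

Energies come next. What follows is electronic energy at ωB97M-V/def2-TZVP on geometries from B3LYP-D3(BJ)/def2-SVP in the gas phase, with each barrier counted from the complex of the two partners, wherever nothing else is named. How high is the climb? One set of structures, the saddle point and the minima on both sides as optimised at B3LYP-D3(BJ)/def2-SVP, gives a barrier in electronic energy above the complex of the two partners in the gas phase of 7.3 kcal/mol at B3LYP-D3(BJ)/def2-SVP, 6.0 kcal/mol at M06-2X/6-31G(d), 9.0 kcal/mol at ωB97X-D/6-311+G(d,p), 9.7 kcal/mol at ωB97X-D/def2-TZVP and 7.7 kcal/mol at ωB97M-V/def2-TZVP. The blind forecast of 14.0 kcal/mol for the barrier in electronic energy above the complex of the two partners at ωB97M-V/def2-TZVP//B3LYP-D3(BJ)/def2-SVP in the gas phase was 6.3 kcal/mol too high. The far end of the path comes with a reaction energy of -78.7 kcal/mol in electronic energy between the minima at the two ends of the path at ωB97M-V/def2-TZVP//B3LYP-D3(BJ)/def2-SVP in the gas phase.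

Now I ask what it costs to reach the saddle point. The electronic distortion energy of partner A at B3LYP-D3(BJ)/def2-SVP in the gas phase, 6.7 kcal/mol, is smaller than that of partner B, 8.5 kcal/mol. Against that cost stands an electronic interaction energy of -17.4 kcal/mol between the two distorted partners at the transition state at B3LYP-D3(BJ)/def2-SVP in the gas phase. I check the frontier orbitals of the two partners as well. The gap from the HOMO of partner A to the LUMO of partner B at B3LYP-D3(BJ)/def2-SVP, 4.3 eV, is smaller than the gap from the HOMO of partner B to the LUMO of partner A at B3LYP-D3(BJ)/def2-SVP, 7.3 eV.

Now the geometry, one bond at a time. The optimised saddle point has a C9-C2 distance of 2.44 Å at the transition state. The forecast of 2.45 Å for C9-C2 was 0.01 Å too long, which counts as a hit. The other new bond has a C5-C4 distance of 2.51 Å. The forecast of 2.25 Å for C5-C4 was 0.26 Å too short. For comparison, the finished ring has a C9-C2 distance of 1.52 Å at the product end of the path and a C5-C4 distance of 1.51 Å.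

I need one definition for the last question. By bond order is meant the Wiberg bond order in the IAO basis, by charge the IAO charge, at B3LYP-D3(BJ)/def2-SVP. At the saddle point the new bonds show a C9-C2 bond order of 0.22 at the transition state and a C5-C4 bond order of 0.21. The bonds of the two partners show a C9-N6 bond order of 1.33, a C2-C4 bond order of 2.54 and a C5-N6 bond order of 1.33. I put one figure on the new bonds: on average the two forming bonds stand at 21% of their change in bond order. The blind forecast that the transition state would be early holds: this is an early transition state.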